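`Cl[C:6]#[N+:7][N-:2]c1ccccc1.COC(=O)O[CH:8]=[CH2:4]`

The same molecule enters both reactions: `Cl[C:6]#[N+:7][N-:2]c1ccccc1`, with chlorine on C6 and a phenyl ring on N2. C6, N7 and N2 form a chain of three atoms, and its two ends, C6 and N2, are the atoms that take on new bonds. The other molecule in each reaction is an alkene with a methylene end, C4, and a substituted end, C8.

Drawn out for the methoxycarbonyloxy member, the step is `Cl[C:6]#[N+:7][N-:2]c1ccccc1.COC(=O)O[CH:8]=[CH2:4]>>COC(=O)O[C@H:8]1[C:6](Cl)=[N:7][N:2](c2ccccc2)[CH2:4]1`, and for the cyclopropyl member it is `Cl[C:6]#[N+:7][N-:2]c1ccccc1.C1CC1[CH:8]=[CH2:4]>>Cl[C:6]1=[N:7][N:2](c2ccccc2)[CH2:4][C@@H:8]1C1CC1`. In each, two bonds form, C6-C8 and N2-C4, C8-C4 drops to a single bond, and C6-N7 drops from a triple to a double bond. The product holds a five-membered ring made of C8, C6, N7, N2 and C4.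

What differs? Only the group on C8. The methoxycarbonyloxy group is bound to C8 through an oxygen atom, the cyclopropyl group through a ring carbon. C8 is itself an atom that gains a bond in the step: the change sits directly on a reacting atom. Nothing is altered at C4, C6, N7 or N2.

Two questions are open. How high is the barrier with each group on C8? And does C6-C8, the bond at the changed atom, respond differently from N2-C4, the bond at the methylene end?

The barrier comes before the bonds. Throughout, unless something else is named, an energy here is an electronic energy at ωB97M-V/def2-TZVP on geometries from B3LYP-D3(BJ)/def2-SVP in the gas phase and a barrier is counted from the separated molecules. In the calculation, going from the cyclopropyl member to the methoxycarbonyloxy member raises the barrier in electronic energy above the separated molecules at ωB97M-V/def2-TZVP//B3LYP-D3(BJ)/def2-SVP in the gas phase by 1.9 kcal/mol, from 4.2 kcal/mol to 6.1 kcal/mol.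

Now the transition states, one member beside the other. Here by bond order is meant the Wiberg bond order in the IAO basis, at B3LYP-D3(BJ)/def2-SVP. Where on the path does each stand? The transition state is early in both members.

The group stands on C8. The bond to ask about next is C6-C8: how far has it come in each member? Then N2-C4: how far has that one come, and how evenly do the two new bonds change? The two members are about the same in the mean share of their change in bond order that the two forming bonds have made, the share of its change in bond order that C6-C8 has made, the share of its change in bond order that N2-C4 has made and the synchronicity, all at the transition state.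

Where does the step end, once the five-membered ring is closed? In the calculation, the reaction energy in electronic energy between the separate, relaxed molecules of the two sides at ωB97M-V/def2-TZVP//B3LYP-D3(BJ)/def2-SVP in the gas phase for the cyclopropyl member, -75.9 kcal/mol, is lower than that for the methoxycarbonyloxy member, -73.8 kcal/mol.

One question remains: how do the two barriers look at the level of the geometries? The barrier in electronic energy above the separated molecules at B3LYP-D3(BJ)/def2-SVP in the gas phase for the methoxycarbonyloxy member, 1.4 kcal/mol, is higher than that for the cyclopropyl member, 0.1 kcal/mol.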